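`[H]/N=[C:9](\[CH:3]=N\[H])[CH:4](C)[C:1](N)=O`

In a ring of four reacting atoms at the saddle point, C1, C3, C9 and C4, the bonds of the reaction `[H]/N=[C:9](\[CH:3]=N\[H])[CH:4](C)[C:1](N)=O>>C[CH:4]=[C:9]=N.[H]/N=[CH:3]/[C:1](N)=O` change. A class here gathers steps in which the same bonds change; in this step a carbon-carbon bond forms, two carbon-carbon bonds break and a carbon-carbon single bond becomes a double bond; its fellow members are steps that start from one molecule, from two public data sets, recomputed here. Membership goes by the changing bonds and by which of them share an atom, not by what else the molecule bears; the largest member has 10 non-hydrogen atoms. The reactant, `[H]/N=[C:9](\[CH:3]=N\[H])[CH:4](C)[C:1](N)=O`, is one open-chain molecule built on a chain of four carbon atoms, C3, C9, C4 and C1 in that sequence. C3 is the terminal carbon of an imine: it carries one hydrogen and a double bond to a nitrogen that bears one hydrogen. C9, its neighbour, carries no hydrogen and has a double bond to a second nitrogen that bears one hydrogen; its remaining single bond goes to C4. C4 carries one hydrogen and a methyl group. C1 is the carbonyl carbon of a primary amide, with its oxygen and an amino group. The new bond C1-C3 joins the amide carbon to the imine carbon, and C4-C1 and C9-C3 break in the same step. C4-C9 rises to a double bond, and the ketenimine `C[CH:4]=[C:9]=N` results, in which C9 has double bonds to C4 and to nitrogen. The other product, `[H]/N=[CH:3]/[C:1](N)=O`, is an imine in which C3 now bears the amide carbon C1 in place of C9. Both barriers count from the minimum at the reactant end of the path, at B3LYP-D3(BJ)/def2-SVP, with geometries and harmonic frequencies of that level, as an ideal gas at 298.15 K and 1 atm; in this class one molecule passes through the saddle point. A Gibbs free energy of activation adds to the electronic barrier the changes in zero-point energy, thermal enthalpy and, times minus the temperature, entropy. The electronic barrier of this step, 96.9 kcal/mol, becomes 94.5 kcal/mol in free energy: the correction amounts to -2.4 kcal/mol. 406 steps of the class are counted: their median correction is -2.1 kcal/mol, and four of five run from -3.5 kcal/mol to -1.0 kcal/mol; this step's correction lies inside that range. Taking 2.1 kcal/mol off the electronic barrier of each of these steps gave the one in free energy to within 1.4 kcal/mol in at least four cases in five: the margin to keep. Here: 94.8 kcal/mol with the median correction, 94.5 kcal/mol by the calculation: 0.3 kcal/mol apart, inside the margin.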